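The bonds to be made and broken are read from the labelled reaction `CC[CH:9]=[N+:7]=[N-:3].c1coc([C:4]#[CH:5])n1>>CC[C@@H:9]1[N:7]=[N:3][C:4](c2ncco2)=[CH:5]1`. As drawn, from left to right, this step is a 1,3-dipolar cycloaddition of a diazo compound to an alkyne. Two bonds form, C9-C5 and N3-C4, and each joins an atom of one reactant to an atom of the other. No atom loses a bonded partner. C9-N7 drops to a single bond, and C5-C4, a triple bond on the left, is a double bond on the right. The left side holds `CC[CH:9]=[N+:7]=[N-:3]`, a diazo compound in which C9 is doubly bonded to N7, which bears the formal positive charge, and N7 is doubly bonded to the terminal N3, which bears the formal negative charge. C9 carries an ethyl group and one hydrogen. Its partner `[CH:5]#[C:4]c1ncco1` is a terminal alkyne: C5 carries one hydrogen, and C4 carries an oxazole ring, attached through the ring carbon between the ring oxygen and the ring nitrogen. The right side holds `CC[C@H:9]1[CH:5]=[C:4](c2ncco2)[N:3]=[N:7]1`, a five-membered ring of C9, N7, N3, C4 and C5 with no formal charges. In this ring C9 has four different substituents, namely the ethyl group, hydrogen, N7 and C5, and the product is drawn as one enantiomer. Each reaction energy is taken between the separate, relaxed molecules of the two sides; one set of geometries, optimised at B3LYP-D3(BJ)/def2-SVP, serves both levels; the energies are electronic, in the gas phase. From M06-2X/def2-TZVP to ωB97M-V/def2-TZVP this step's reaction energy goes from -57.5 kcal/mol to -62.1 kcal/mol, a shift of -4.6 kcal/mol. Among the 479 steps counted for this class, the same change of level shifts the reaction energy by -5.3 kcal/mol in the median, by -6.2 kcal/mol to -4.4 kcal/mol in eight of ten; among those counted, this step lies inside that span. For a further step of this class, its reaction energy at M06-2X/def2-TZVP less 5.3 kcal/mol stands for the one at ωB97M-V/def2-TZVP, allowing 0.9 kcal/mol, that span's farthest reach from its median; it is the shift's spread that the margin measures: how near either level comes to the true value is another matter. Worked on this step, -57.5 kcal/mol less 5.3 kcal/mol makes -62.8 kcal/mol, against -62.1 kcal/mol at ωB97M-V/def2-TZVP; the difference, 0.7 kcal/mol, is inside the margin.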